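`COC(=O)[C:4](S(C)(=O)=O)=[N+:9]=[N-:3].FC(F)[C:5]#[CH:8]>>COC(=O)[C@@:4]1(S(C)(=O)=O)[N:9]=[N:3][CH:8]=[C:5]1C(F)F`

`COC(=O)[C:4](S(C)(=O)=O)=[N+:9]=[N-:3].N#CC[C:5]#[CH:8]>>COC(=O)[C@@:4]1(S(C)(=O)=O)[N:9]=[N:3][CH:8]=[C:5]1CC#N`

Each of the two reactions drawn here, read from left to right, is a 1,3-dipolar cycloaddition of a diazo compound to an alkyne.

Both the difluoromethyl member and the cyanomethyl member begin from one diazo compound. Its diazo carbon, C4, carries a methyl ester group and a methylsulfonyl group and is bonded to N9, with N3 as the terminal nitrogen. In each member this compound meets a terminal alkyne, whose triple bond joins C5 to C8; C8 carries a hydrogen. Two bonds form in both reactions: C4-C5 and N3-C8. No bond is drawn as breaking. C4-N9 drops to a single bond, and C5-C8, drawn triple in the alkyne, is drawn double in the product. The five atoms C4, N9, N3, C8 and C5 make up one ring.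

The one group that is changed sits on C5, an atom that gains a bond. In the difluoromethyl member, C5 carries a carbon bearing two fluorine atoms and a hydrogen. In the cyanomethyl member, C5 carries a methylene carbon bearing a cyano group. Each product has C4 as a saturated ring atom with its ester and methylsulfonyl groups, a nitrogen-nitrogen double bond in the ring, and a hydrogen on C8. The group on C5 is the one difference between the two products as drawn.

The barriers are told in electronic energy, all of them at B3LYP-D3(BJ)/def2-SVP; which barrier is the lower is said only for gaps over 1.0 kcal/mol; a barrier means, for both members, the height above the separated molecules; the energies in both media rest on the geometries optimised in the gas phase.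

The difluoromethyl member's barrier stands at 9.7 kcal/mol and the cyanomethyl member's at 9.6 kcal/mol in the gas phase; with 0.1 kcal/mol between the two, the barriers are too close to call.

In a conductor-like polarizable continuum model of acetonitrile the calculation gives 12.8 kcal/mol for the difluoromethyl member and 14.5 kcal/mol for the cyanomethyl member; the difluoromethyl member's is the lower by 1.7 kcal/mol.

Going from the gas phase to the conductor-like model of acetonitrile, the barrier of the difluoromethyl member moves by +3.1 kcal/mol, that of the cyanomethyl member by +4.9 kcal/mol; the gap between the two, counted as the cyanomethyl member's barrier less the difluoromethyl member's, changes from -0.1 kcal/mol to +1.7 kcal/mol, by 1.8 kcal/mol.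

With 326 pairs of 312 reactions of this class counted, a gap moves by 0.6 kcal/mol in the median where a barrier moves by 1.5 kcal/mol (sizes alone), and by 1.4 kcal/mol or less in eight pairs of ten; where the gap is called in the gas phase, in 225 pairs, the order holds in the conductor-like model of acetonitrile in 203, turns in 1 and is too close to call in 21; this pair is one of those counted.

Where a further pair of the class comes in, the gap in the gas phase carries over to the conductor-like model of acetonitrile as it is, within 1.4 kcal/mol in eight cases of ten; against a gap's 0.6 kcal/mol, a barrier's own median move is 1.5 kcal/mol: twice as much or more; these numbers leave aside how near the continuum model comes to the truth.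

This pair's own move of the gap, 1.8 kcal/mol, lies beyond the 1.4 kcal/mol of eight in ten; in the gas phase the two are too close to call; in the conductor-like model of acetonitrile the difluoromethyl member has the lower barrier.

How often such an estimate holds was counted on some computed cases of the class; for further cases it may hold less often.

With the geometries unchanged, a better level, ωB97M-V/def2-TZVP, gives gas-phase barriers of 17.6 kcal/mol for the difluoromethyl member and 17.8 kcal/mol for the cyanomethyl member.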